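The question is how high the barrier of the step below stands, and what that number depends on. The sulfide `CCC[S:1]CCC` carries two propyl groups on S1. The peracid `C[C:2](=[O:9])[O:3][OH:4]` has H4 on O4, O4 on O3 and O3 on C2, and C2 also bears a methyl group and O9 as its carbonyl oxygen. Written out, the reaction is `CCC[S:1]CCC.C[C:2](=[O:9])[O:3][OH:4]>>CCC[S:1](CCC)=[O:4].C[C:2]([OH:9])=[O:3]`. Two bonds form, S1-O4 and H4-O9, and two break, O4-O3 and O4-H4. In the drawing, O3-C2 rises to a double bond and C2-O9 drops to a single bond.

The step drawn here, read from left to right, is an oxidation of a sulfide or thiophene at sulfur by a peracid. The barrier is computed for the neutral sulfide and the neutral peracid in the gas phase, so it gives no rate, and this step alone does not show how a sulfide compares with its sulfoxide.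

The forecaster pictured S1 as a nucleophile attacking O4. The forecaster reasoned that the peroxide bond was weak and already polarised. It argued that the acyl group would make O4 electrophilic and O3 a good leaving oxygen. The two propyl groups should donate electron density to sulfur. The forecaster inferred its barrier from these features. For the reaction energy, the forecaster reasoned that a weak oxygen-oxygen bond would be traded for a strong and polar sulfur-oxygen bond. That trade should make the step downhill.

The setting, unless another is named: electronic energy, ωB97M-V/def2-TZVP//B3LYP-D3(BJ)/def2-SVP, the gas phase, with a barrier measured from the separated molecules. The calculation arrives at a barrier that comes to 14.0 kcal/mol in electronic energy above the separated molecules at ωB97M-V/def2-TZVP//B3LYP-D3(BJ)/def2-SVP in the gas phase. The blind forecast of 12.0 kcal/mol for the barrier in electronic energy above the separated molecules at ωB97M-V/def2-TZVP//B3LYP-D3(BJ)/def2-SVP in the gas phase proved 2.0 kcal/mol too low, which counts as a hit.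

This bare electronic figure is only the first kind of energy. Zero-point energy is the vibrational energy that a molecule keeps even at absolute zero. Including it gives a barrier that comes to 13.9 kcal/mol in electronic energy with zero-point energy above the separated molecules at ωB97M-V/def2-TZVP//B3LYP-D3(BJ)/def2-SVP in the gas phase. For the enthalpy, the same saddle point has a barrier that comes to 14.0 kcal/mol in enthalpy above the separated molecules at ωB97M-V/def2-TZVP//B3LYP-D3(BJ)/def2-SVP in the gas phase. Free energy is the next kind, with a barrier that comes to 24.7 kcal/mol in free energy (harmonic, 1 atm) above the separated molecules at ωB97M-V/def2-TZVP//B3LYP-D3(BJ)/def2-SVP in the gas phase. The treatment of the low modes brings a barrier that comes to 26.0 kcal/mol in free energy (low modes after Grimme, 1 atm) above the separated molecules at ωB97M-V/def2-TZVP//B3LYP-D3(BJ)/def2-SVP in the gas phase. The choice of standard state yields a barrier that comes to 22.8 kcal/mol in free energy (harmonic, 1 M) above the separated molecules at ωB97M-V/def2-TZVP//B3LYP-D3(BJ)/def2-SVP in the gas phase. With both choices made, the step has a barrier that comes to 24.1 kcal/mol in free energy (low modes after Grimme, 1 M) above the separated molecules at ωB97M-V/def2-TZVP//B3LYP-D3(BJ)/def2-SVP in the gas phase.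

Now the geometries stay fixed and the method of the energy is exchanged. One set of structures, the saddle point and the minima on both sides as optimised at B3LYP-D3(BJ)/def2-SVP, gives a barrier in electronic energy above the separated molecules in the gas phase of 3.0 kcal/mol at B3LYP-D3(BJ)/def2-SVP, 15.0 kcal/mol at M06-2X/6-311+G(d,p), 17.1 kcal/mol at M06-2X/def2-TZVP, 11.7 kcal/mol at ωB97X-D/6-311+G(d,p) and 14.0 kcal/mol at ωB97M-V/def2-TZVP. Going from B3LYP-D3(BJ)/def2-SVP to M06-2X/6-311+G(d,p)//B3LYP-D3(BJ)/def2-SVP, in electronic energy in the gas phase, raises the barrier, counted from the separated molecules, by 12.0 kcal/mol. Likewise, going from B3LYP-D3(BJ)/def2-SVP to M06-2X/def2-TZVP//B3LYP-D3(BJ)/def2-SVP, in electronic energy in the gas phase, raises the barrier, counted from the separated molecules, by 14.1 kcal/mol. Going from B3LYP-D3(BJ)/def2-SVP to ωB97X-D/6-311+G(d,p)//B3LYP-D3(BJ)/def2-SVP, in electronic energy in the gas phase, raises the barrier, counted from the separated molecules, by 8.7 kcal/mol.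

The continuum solvent models come last. At B3LYP-D3(BJ)/def2-SVP, in electronic energy, a conductor-like polarizable continuum model of acetonitrile in place of the gas phase lowers the barrier, counted from the separated molecules, by 1.7 kcal/mol. At B3LYP-D3(BJ)/def2-SVP, in electronic energy, the SMD (solvation model based on density) continuum model of acetonitrile in place of the gas phase moves the barrier, counted from the separated molecules, by 0.2 kcal/mol: the two values count as about the same. At B3LYP-D3(BJ)/def2-SVP, in electronic energy, a conductor-like polarizable continuum model of toluene in place of the gas phase moves the barrier, counted from the separated molecules, by 0.8 kcal/mol: the two values count as about the same. At B3LYP-D3(BJ)/def2-SVP, in electronic energy, the SMD (solvation model based on density) continuum model of toluene in place of the gas phase moves the barrier, counted from the separated molecules, by 0.4 kcal/mol: the two values count as about the same.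

What remains is where the step leads. The path has a reaction energy that comes to -54.2 kcal/mol in electronic energy between the minima at the two ends of the path at ωB97M-V/def2-TZVP//B3LYP-D3(BJ)/def2-SVP in the gas phase. The geometry's own method shows a reaction energy that comes to -45.4 kcal/mol in electronic energy between the minima at the two ends of the path at B3LYP-D3(BJ)/def2-SVP in the gas phase. The free molecules show a reaction energy that comes to -43.9 kcal/mol in electronic energy between the separate, relaxed molecules of the two sides at ωB97M-V/def2-TZVP//B3LYP-D3(BJ)/def2-SVP in the gas phase. The blind forecast of -60.0 kcal/mol for the reaction energy in electronic energy between the separate, relaxed molecules of the two sides at ωB97M-V/def2-TZVP//B3LYP-D3(BJ)/def2-SVP in the gas phase proved 16.1 kcal/mol too low.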